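Let us start with one question at the board: does the old carbon-nitrogen bond break before the two new bonds form, or do the new bonds arrive while it still stands? The step we have drawn is `[H]/N=[C:6](/C)[NH2:1].[H]/[N:4]=[C:7](/C)N>>[H]/N=[C:6](/C)[C@@:7](C)(N)[NH:4][NH2:1]`. Partner A is `[H]/N=C(/C)N`, which bears N1 and C6, and partner B is `[H]/N=C(/C)N`, which bears N4 and C7.

We read the structures. Both partners are the same molecule: one carbon that carries a methyl group, an amino group and a doubly bonded nitrogen. In partner A the reacting atoms are C6 and its amino nitrogen N1. In partner B they are C7 and its doubly bonded nitrogen N4. Two bonds form, C7-C6 and N4-N1, and one breaks, C6-N1. The C7-N4 double bond drops to a single bond. C6 keeps its methyl group and its doubly bonded nitrogen, while N1 moves across to N4 and takes its two hydrogens with it. The four reacting atoms make up a ring of four atoms at the transition state.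

How long are the three bonds there? The optimised saddle point has 1.76 Å for C7-C6 and 1.86 Å for N4-N1 and 1.54 Å for C6-N1 at the transition state. The path starts from a C6-N1 distance of 1.38 Å at the reactant end of the path and arrives at a C7-C6 distance of 1.55 Å at the product end of the path and an N4-N1 distance of 1.41 Å.

Now we need a yardstick: by bond order is meant the Wiberg bond order in the IAO basis, by charge the IAO charge, at B3LYP-D3(BJ)/def2-SVP. How far has each bond come at the saddle point? C7-C6 has made 68% of its change in bond order at the transition state, N4-N1 has made 56% of its change in bond order, and C6-N1 has made 29% of its change in bond order. Do the two new bonds stand level with each other? The bond order of C7-C6 at the transition state, 0.63, and that of N4-N1, 0.58, are about the same. As for the sequence on the board, along the path C7-C6 changes before C6-N1, and along the path N4-N1 changes before C6-N1.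

Does the path pause anywhere on the way? In the calculation, along the path the bonds change in one stage. And where between reactant and product does the saddle point lie? The saddle point is central, and the three forming and breaking bonds have made 51% of their change in bond order on average at the transition state.

Which partner gives up electrons? We find that partner A has given up 0.04 e of charge at the transition state, and partner B has taken up 0.04 e of charge at the transition state.

That leaves the height of the climb. The level is ωB97M-V/def2-TZVP//B3LYP-D3(BJ)/def2-SVP in the gas phase and the energies are given in electronic energy, unless something else is named; a barrier is counted from the separated molecules. For this four-atom ring the calculation gives a 93.6 kcal/mol barrier in electronic energy above the separated molecules at ωB97M-V/def2-TZVP//B3LYP-D3(BJ)/def2-SVP in the gas phase.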